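`COC(OC)[C:1]1=[C:2](C)[CH2:7][N:8]=[N:9][CH2:4]1>>COC(OC)[C:1]([C:2](C)=[CH2:7])=[CH2:4].[N:8]#[N:9]`

`CCOC(=O)[C:1]1=[C:2](C)[CH2:7][N:8]=[N:9][CH2:4]1>>CCOC(=O)[C:1]([C:2](C)=[CH2:7])=[CH2:4].[N:8]#[N:9]`

One class holds both reactions shown: taken from left to right as drawn, either one is a retro-Diels-Alder loss of dinitrogen from a 3,6-dihydropyridazine to a diene.

One group separates the two reactions: the dimethoxymethyl member carries a dimethoxymethyl group on C1, and the ethoxycarbonyl member carries an ethoxycarbonyl group on that same atom. In the dimethoxymethyl member the atom attached to C1 is a carbon bearing one hydrogen and two methoxy oxygens; in the ethoxycarbonyl member it is a carbonyl carbon bearing an ethoxy oxygen. Each left-hand side is one six-membered ring with two neighbouring nitrogen atoms in it. Each right-hand side holds two molecules, an open-chain diene and dinitrogen. In both reactions two bonds break, C7-N8 and C4-N9, which opens the ring and frees the nitrogen pair. C7-C2 rises to a double bond, and C1-C4 rises to a double bond. C2-C1 drops to a single bond. N9-N8 rises to a triple bond. On the left-hand side the changed group stands on C1, a ring carbon of the C2-C1 double bond, next to C4, which carries a breaking bond. On the right-hand side it stands on C1 as well, now an inner carbon of the diene, at the junction of the C1-C4 double bond and the C2-C1 single bond.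

Lower means further towards the negative; at 1.0 kcal/mol or less apart, two reaction energies are too close to call; right-hand side less left-hand side, taken between the separate, relaxed molecules of the two sides: that is either member's reaction energy; at neither level is a structure relaxed again: reactants and products stand as optimised at B3LYP-D3(BJ)/def2-SVP; what is compared throughout is the electronic reaction energy in the gas phase. At B3LYP-D3(BJ)/def2-SVP the dimethoxymethyl member shows a reaction energy of -27.9 kcal/mol, the ethoxycarbonyl member one of -25.8 kcal/mol; the difference comes to 2.1 kcal/mol, and the lower value belongs to the dimethoxymethyl member. At B3LYP-D3(BJ)/def2-TZVP the reaction energy of the dimethoxymethyl member is -33.8 kcal/mol and that of the ethoxycarbonyl member -32.1 kcal/mol, so that the dimethoxymethyl member lies 1.7 kcal/mol lower. On paper, the ethoxycarbonyl member's reaction forwards and the dimethoxymethyl member's backwards add up to an exchange, whose energy is the ethoxycarbonyl member's reaction energy less the dimethoxymethyl member's. The shifts from B3LYP-D3(BJ)/def2-SVP to B3LYP-D3(BJ)/def2-TZVP are -5.9 kcal/mol (the dimethoxymethyl member) and -6.3 kcal/mol (the ethoxycarbonyl member); with its sign, the difference is +2.1 kcal/mol before and +1.7 kcal/mol after the change, 0.4 kcal/mol apart. For 315 counted pairs from 253 reactions of the class, the median sizes are 6.1 kcal/mol for the shift of a reaction energy and 0.3 kcal/mol for the change of a difference; in eight pairs out of ten the change stays at 0.7 kcal/mol or less; a lower member is named at B3LYP-D3(BJ)/def2-SVP in 240 pairs; at B3LYP-D3(BJ)/def2-TZVP that member stays lower in 224, gives way in none, and the call is too close in 16; this pair was itself counted for the class. In the case of one more pair from this class, the difference at B3LYP-D3(BJ)/def2-TZVP can be put equal to the one at B3LYP-D3(BJ)/def2-SVP, a rule that is off by 0.7 kcal/mol or less eight times out of ten; the lower member stays the lower in 224 of 240 pairs that can be ranked; a difference changes by 0.3 kcal/mol in the median, a reaction energy on its own shifts by 6.1 kcal/mol: at least twice as much; the counts compare one setting with the other and give no verdict on either level. Carried over unchanged, this pair's difference would be off by 0.4 kcal/mol, within the 0.7 kcal/mol allowed; the dimethoxymethyl member stays the lower member, at B3LYP-D3(BJ)/def2-SVP and at B3LYP-D3(BJ)/def2-TZVP.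

How often such an estimate holds was counted on some computed cases of the class; for further cases it may hold less often.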